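Groups on the reacting atoms, read off `C/[CH:5]=[S+:7]/[O-:3].c1coc([C:2]2=[CH:8]CCCC2)n1>>C[C@@H:5]1[S:7][O:3][C@H:8]2CCCC[C@@:2]12c1ncco1`: C5 has a methyl group and one hydrogen, C2 has the oxazole ring, bound through the carbon between that ring's oxygen and nitrogen, and C8 has one hydrogen. The step drawn here, read from left to right, is a 1,3-dipolar cycloaddition of a sulfine (a thiocarbonyl oxide) to an alkene. This sulfine has two forms, and this step starts from the one with the larger group on carbon across from the oxygen; its barrier and reaction energy count from that form alone.

The sulfine is `C/[CH:5]=[S+:7]/[O-:3]`: C5 is double-bonded to S7, S7 has a formal plus charge, and O3, bound to S7, has a formal minus charge. The alkene is `[CH:8]1=[C:2](c2ncco2)CCCC1`, and its double bond C2-C8 lies inside a six-membered carbon ring, where C2 and C8 each have a methylene neighbour. The two alkene carbons differ as drawn: C2 has no hydrogen, C8 has one.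

Two bonds form. C5-C2 joins the carbon end of the sulfine to the alkene carbon with the oxazole ring on it, and O3-C8 joins the oxygen end to the alkene carbon with the hydrogen. C2-C8 drops to a single bond, and C5-S7 drops to a single bond. In the product `C[C@@H:5]1[S:7][O:3][C@H:8]2CCCC[C@:2]21c1ncco1`, S7 and O3 have no formal charge. The new five-membered ring holds C5, S7, O3, C8 and C2, and it shares its C2-C8 edge with the six-membered carbon ring. C2 has four carbon neighbours in the product, and oxygen is now a neighbour of C8. C5, C8 and C2 are all drawn as stereocentres.

As its zero a barrier has the separated molecules; the geometries are those optimised in the gas phase, and a solvent model enters by single-point energies on them; one level serves throughout, B3LYP-D3(BJ)/def2-SVP, and the energies are electronic. This step has a barrier of 6.8 kcal/mol in the gas phase and one of 10.1 kcal/mol in a conductor-like polarizable continuum model of acetonitrile: a change of +3.3 kcal/mol. Looking at all 492 counted steps of this class, the shift of the barrier has +2.5 kcal/mol as its median and +1.2 kcal/mol to +3.6 kcal/mol as the span of eight in ten; this step, itself not counted, lies within that span. With a further step of the class in view, to get the barrier in the conductor-like model of acetonitrile, add 2.5 kcal/mol to the one in the gas phase, the margin being 1.3 kcal/mol (so far does the span reach from its median); no error of a continuum model is in that margin, only the spread of the shift; with 1.3 kcal/mol of margin on 2.5 kcal/mol, eight cases of ten share the sign of the shift, while its size runs from +1.2 kcal/mol to +3.6 kcal/mol. With this step's own numbers the rule reads 6.8 kcal/mol plus 2.5 kcal/mol, or 9.3 kcal/mol, and the calculation in the conductor-like model of acetonitrile has 10.1 kcal/mol, and that leaves 0.8 kcal/mol, inside the margin; had nothing been added, 3.3 kcal/mol would lie between the two. Oxidised sulfur needs a larger basis than def2-SVP. B3LYP-D3(BJ)/def2-SVP puts this step's gas-phase barrier too low: on the same geometries ωB97M-V/def2-TZVP gives 18.5 kcal/mol.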